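`C1CC1[N+:6](=[CH2:2])[O-:7].C/[CH:3]=[N:8]/C`

The bonds to be made are C2-C3 and O7-N8, with the atoms labelled in `C1CC1[N+:6](=[CH2:2])[O-:7].C/[CH:3]=[N:8]/C>>C[C@@H:3]1[CH2:2][N:6](C2CC2)[O:7][N:8]1C`. The step drawn here, read from left to right, is a 1,3-dipolar cycloaddition of a nitrone to an imine. This way round is one of two ways in which these two partners could add; calculation alone does not settle which way such partners take in an experiment. In the nitrone, the methylene carbon C2 is double-bonded to N6. N6 carries the positive charge and a cyclopropyl group, and O7, singly bonded to N6, carries the negative charge. In the imine, C3 and N8 share the double bond. C3 bears a methyl group and a hydrogen, N8 bears a methyl group, and the two methyl groups are drawn trans across that double bond. C2-N6 drops to a single bond, and C3-N8 drops to a single bond. The product is a neutral five-membered ring running C2, C3, N8, O7, N6, with oxygen between its two nitrogens and carbon next to carbon on the far side. C3 is now a stereocentre, drawn as one configuration, and it carries the methyl group beside the ring methylene C2. At the saddle point the reacting atoms form a ring of five atoms, in the endo arrangement. A barrier is counted from the separated molecules; the barriers told here are electronic energies, all at B3LYP-D3(BJ)/def2-SVP; the structures are the gas-phase ones throughout, and a solvent model is laid on them in single-point calculations. The barrier of this step is 16.5 kcal/mol in the gas phase, 18.7 kcal/mol in a conductor-like polarizable continuum model of acetonitrile: the change of medium shifts the barrier by +2.2 kcal/mol. Taking the 63 counted steps of the class together, a median shift of +3.7 kcal/mol is found, and a span of +2.4 kcal/mol to +4.8 kcal/mol for eight of ten; this step, itself not counted, lies below that span; this step carries the note above, and most steps with such a note were left out of such counts. If a further step of this class is in question, the barrier in the gas phase plus 3.7 kcal/mol serves as the estimate of the one in the conductor-like model of acetonitrile, in most cases within 1.3 kcal/mol, the farthest that the span runs from its median; the margin is as wide as the shift scatters in the class and says nothing of a model's accuracy. With this step's own numbers the rule reads 16.5 kcal/mol plus 3.7 kcal/mol, or 20.2 kcal/mol; in the conductor-like model of acetonitrile the calculation finds 18.7 kcal/mol; the two lie 1.5 kcal/mol apart, outside the margin; with nothing added the gap would be 2.2 kcal/mol.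

How often such an estimate holds was counted on some computed cases of the class; for further cases it may hold less often.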